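What does this one step cost? I write it down before anything else: `c1c(C(F)(F)F)c(ccc1)N/N=C(/Oc1cccc(c1)Cl)[C:8](=[CH2:1])[O:9][CH2:7][CH:2]=[CH2:6]>>[CH2:1]([CH2:6][CH:2]=[CH2:7])[C:8](=[O:9])/C(Oc1cccc(c1)Cl)=N\Nc1ccccc1C(F)(F)F`. The change drawn is a Claisen rearrangement of an allyl enol ether.

I read the bonds off the drawing. C6-C1 forms. C7-O9 breaks. That is the whole list of bonds made and lost. The rest is a shift of double bonds. C8-C1 falls to a single bond and O9-C8 rises to a double bond. C2-C7 rises to a double bond and C6-C2 drops to a single bond. Good, I have all six.

Now the neighbours. C1 and C6 are both terminal methylene carbons. C7 is a methylene carbon too, and C2 carries one hydrogen. The only large substituent on these atoms stands on C8. It is a carbon double-bonded to nitrogen, and that carbon also bears a chlorophenoxy group. That nitrogen is joined to a second nitrogen, which bears a benzene ring with a trifluoromethyl group.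

I need yardsticks for the two main bonds. I take C7-O9 measuring 1.44 Å at the reactant end of the path and C6-C1 measuring 1.54 Å at the end of the path. How long are they at the transition state? The optimised structure has C6-C1 of length 2.22 Å and C7-O9 at 1.87 Å at the saddle point.

How far has each bond changed there? I note that GFN2-xTB provided the bond orders, of Wiberg's kind. For the two main bonds I read a bond order of 0.34 for C6-C1 in the transition state and a bond order of 0.47 for C7-O9. In the enol part I find a bond order of 1.46 for C8-C1 and a bond order of 1.31 for O9-C8. In the allyl part I find a bond order of 1.36 for C2-C7 and a bond order of 1.55 for C6-C2.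

Back to my question, the cost. Barriers start from the reactant-side minimum, in gas-phase electronic energy, except where stated. OrbMol v2 (a neural network potential) supplied both geometries and energies. The step needs a barrier that comes to 24.4 kcal/mol. And where does it finish? The calculation closes the step with a reaction energy of -23.2 kcal/mol between the minima at either end. The barrier rests on a single initial conformer. The potential imitates ωB97M-V/def2-TZVPD. A shift fitted to DFT on like steps lowered the energy of the saddle point by three tenths of a kcal/mol.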